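I start at the reactant end, where every bond still stands as drawn. The reaction is `C1CC1[N+:5](=[CH2:3])[O-:8].Cl[C:4]#[CH:7]>>Cl[C:4]1=[CH:7][CH2:3][N:5](C2CC2)[O:8]1`. As drawn, from left to right, this step is a 1,3-dipolar cycloaddition of a nitrone to an alkyne.

I take the nitrone first. N5 carries the three-membered carbon ring, a double bond to C3 and a single bond to O8. N5 has the formal plus charge and O8 the formal minus charge. C3 is a methylene end. Now the alkyne. C4 carries the chlorine, C7 carries the hydrogen, and a triple bond joins them.

I read the right-hand side next. It holds a ring of five atoms: O8, C4, C7, C3 and N5. The chlorine stays on C4. The three-membered ring stays on N5. On this side N5 has three single bonds: to C3, to O8 and to the three-membered ring. N5 and O8 carry no formal charge here. Both sides hold the same atoms, and nothing is lost.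

So I can write down the bonds. Two bonds form: C3-C7 and O8-C4. C3-N5 drops to a single bond. C7-C4 is triple on the left and double on the right. I keep these labels in front of me from here on.

That settles what the drawing can tell me. What stays open is how the energy and the bonds run along the path, and I need the terms for both. Unless something else is named, barriers are counted from the complex of the two partners and given in electronic energy, in the gas phase, at B3LYP-D3(BJ)/def2-SVP. Bond orders are Wiberg bond orders in the IAO basis.

One plain statement on the path comes now. Along the path the bonds change in one stage.

Where does the transition state lie? The transition state comes at 36% of the stretch of the path in which the bonds change. I look at C3 and C7 there, then at O8 and C4. 36% into the stretch of the path in which the bonds change, the electronic energy at B3LYP-D3(BJ)/def2-SVP in the gas phase stands at 12.5 kcal/mol above the complex of the two partners; C3-C7 is 2.21 Å long (bond order 0.33), O8-C4 is 2.16 Å long (0.27).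

How high is this saddle point? The climb comes out as a barrier of 12.5 kcal/mol above the complex of the two partners, in electronic energy at B3LYP-D3(BJ)/def2-SVP in the gas phase. Beside it I set a barrier of 15.4 kcal/mol above the complex of the two partners, in electronic energy at ωB97M-V/def2-TZVP//B3LYP-D3(BJ)/def2-SVP in the gas phase.

How far have the two forming bonds come at this saddle point? Early or late is judged here by the bond orders: on average the two forming bonds have come 29% of their way at the transition state (early under 40%, late over 60%), which makes it early; the place on the way, in per cent of the stretch, is a second measure.

I go on along the path and read C3-C7 and O8-C4 again. 98% into the stretch of the path in which the bonds change, the electronic energy at B3LYP-D3(BJ)/def2-SVP in the gas phase stands at 39.6 kcal/mol below the complex of the two partners; C3-C7 is 1.56 Å long (bond order 0.97), O8-C4 is 1.46 Å long (0.96). The path goes on beyond the point at 98% of that stretch: the energy there is still 8.1 kcal/mol above the minimum at the product end of the path. For the step the calculation finds a reaction energy of -47.7 kcal/mol between the minima at the two ends of the path, in electronic energy at B3LYP-D3(BJ)/def2-SVP in the gas phase.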